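On seeing `c1c(-c2ccccc2)ccc(-c2sc(c(n2)C)-c2ccnc(n2)N2[CH2:8][CH:9]([O:4][C:5](C)=[O:6])C2)c1>>[O:4]=[C:5](C)[OH:6].c1cc(ccc1-c1ccccc1)-c1nc(c(s1)-c1nc(N2C[CH:9]=[CH:8]2)ncc1)C`, the forecaster thought of one cyclic transition state in which all the bonds change together. This is a loss of acetic acid from an acetate.

The reactant carries the acetate on C9, in a ring of four atoms that also holds C8 and a nitrogen. That nitrogen is bonded to a pyrimidine, and the pyrimidine carries a thiazole with a biphenyl group on it. None of this outer part changes in the drawing. O4-C9 breaks, C8-H8 breaks and O6-H8 forms. C9-C8 becomes double, C5-O4 rises to a double bond, and C5-O6 falls to a single bond. The products are acetic acid and the same ring system with a double bond between C9 and C8.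

The forecaster pictured a polarised transition state with positive charge on C9 and an acetate-like group leaving. It reasoned that the small ring would resist the flattening and angle widening that C9 needs to carry that charge. It expected the double bond inside the small ring to add to the cost. The forecaster argued that the ring nitrogen would give C9 little help, with its lone pair drawn into the pyrimidine. It expected some relief from the ring, which should hold the acetate close to the hydrogen on C8. It also thought that this hydrogen next to nitrogen would be somewhat activated and that the new double bond would gain from conjugation with nitrogen. The forecaster concluded that the costs should outweigh the help, and that the barrier should stand above that of an analogue with no small ring. For the hydrogen it expected a central place between C8 and O6, with the two lengths close to each other. It reasoned that a product-like transition state should put H8 slightly nearer O6.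

Now the calculation. Behind both geometries and energies stands OrbMol v2, a neural network potential. The potential imitates ωB97M-V with def2-TZVPD. A small network taught on like steps at the potential's target DFT level adjusted the electronic energies and left the geometries unchanged. Barriers count from the reactant-side minimum, in gas-phase electronic energy.

How high is the climb? For this step the reactant faces a barrier of 55.9 kcal/mol. The blind forecast of 57.0 kcal/mol for the barrier ended up 1.1 kcal/mol too high. Next comes an energy of reaction of 13.9 kcal/mol between the path's two minima, with the products together as one complex. A single initial conformer stands behind the barrier.

Now the bonds. Wiberg bond orders were computed with GFN2-xTB. How far has the link between the ring and the acetate stretched? The two pictures show an O4-C9 distance of 1.43 Å at the reactant end of the path and O4-C9 measuring 1.92 Å at the saddle point. The saddle point has O4-C9 with a bond order of 0.34. In the ring it has C9-C8 with a bond order of 1.37. The acetate carbon shows C5-O6 with a bond order of 1.39 and C5-O4 with a bond order of 1.50. For the hydrogen, the two bonds show C8-H8 with a bond order of 0.36 and O6-H8 with a bond order of 0.46.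

What about the lengths around the hydrogen? On the ring carbon the two pictures give C8-H8 measuring 1.09 Å at the reactant end of the path and C8-H8 measuring 1.41 Å at the transition state. The forecast of 1.32 Å for C8-H8 came out 0.09 Å too short. On the oxygen side the two pictures give O6-H8 at 0.97 Å in the path's last minimum and O6-H8 measuring 1.20 Å in the transition structure. The guess of 1.30 Å for O6-H8 ended up 0.10 Å too long. The electronic energies hold no zero-point energy, while a hydrogen moves in this step.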